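Five atoms make up the ring in which the bonds change at the transition state of this reaction: `Clc1cccc([N:2]=[N+:7]=[N-:1])c1.NC(=O)[CH:9]=[CH2:3]>>NC(=O)[C@@H:9]1[N:1]=[N:7][N:2](c2cccc(Cl)c2)[CH2:3]1`. Going round it, they are N2, N7, N1, C9 and C3, and at the transition state the amide carbonyl group is s-cis to the reacting C3-C9 double bond. Three of the five come from the aryl azide and two from the acrylamide.

Start with the partners as drawn. The azide is a chain of three nitrogens on a benzene ring that also carries a chlorine, meta to the azide. N2 is the nitrogen on the ring carbon, N7 is the middle one with the formal plus, and N1 is the free end with the formal minus. The acrylamide is a short chain: a primary amide group on C9, and C9 double-bonded to C3, the methylene end.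

What has to happen to get from these two to the product? Read the product's connections. N2 still holds the aryl group and now also holds C3. N1 now holds C9. So N2-C3 forms and N1-C9 forms, in the same step, and these are the two new bonds. Which way round the partners meet is there in the drawing: the nitrogen with the aryl group joins the methylene end, and the free end of the azide joins the carbon with the amide group.

N2-N7 drops to a single bond. C3-C9 drops to a single bond. N1-N7 is drawn double on both sides of the arrow. Nothing leaves: every atom of both partners ends up in the product, no hydrogen moves, and the drawn product carries no formal charges. The product is a triazoline, with the aryl group on N2, the amide group on C9 and a methylene at C3. C9 now has four different groups on it, and the product is drawn as one defined stereoisomer. The chlorine and the amide group take part in none of the bonds that change.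

How high is the pass on the way to this product?

Energies are electronic, at B3LYP-D3(BJ)/def2-SVP; the barrier is counted from the complex of the two partners; each number in a solvent rests on single points at the gas-phase geometries and is set against the gas phase; 0.5 kcal/mol or less counts as about the same. The calculation gives a barrier of 18.2 kcal/mol in the gas phase. For acetonitrile, the conductor-like model lowers the barrier by 0.2 kcal/mol; SMD lowers it by 1.1 kcal/mol: the first counts as about the same as in the gas phase. For toluene, the conductor-like model lowers the barrier by 0.1 kcal/mol; SMD lowers it by 1.3 kcal/mol: the first counts as about the same as in the gas phase. Acetonitrile and toluene leave the barrier 0.1 kcal/mol apart, which counts as about the same, both in the conductor-like model. By charge is meant the IAO charge. The labelled atoms, as drawn, are the azide nitrogens N2, N7 and N1 and the alkene carbons C3 and C9, and at them N2-C3 and N1-C9 form, N2-N7 drops to a single bond and C3-C9 drops to a single bond. The labelled atoms bear 0.27 e less charge, whatever its sign, at the transition state than at the reactant end of the path. Of every 100 of the 7,221 steps computed alike whose labelled atoms bear over 0.10 e less charge, signs aside, at the transition state, acetonitrile in the conductor-like model lowers the barrier in 31, leaves it about the same in 37 and raises it in 32: this step is one of the 37 with about the same barrier; in SMD acetonitrile lowers this step's barrier.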